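I read the drawing: `C(Sc1nc(C)c[c:5](n1)[Cl:4])c1nc2ccccc2s1.[n-:3]1nccc1>>n1c(sc2ccccc21)CSc1n[c:5](cc(n1)C)-[n:3]1nccc1.[Cl-:4]`. C5 sits in a six-membered ring that holds two nitrogens. It carries Cl4. One neighbour of C5 is a ring nitrogen. The other is a ring carbon with a hydrogen. The methyl group stands on the next ring carbon along. The sulfur arm stands on the ring carbon between the two nitrogens. The attacker is the pyrazolide, a five-membered ring with two adjacent nitrogens. N3 carries the negative charge as drawn. I count the changes. C5-N3 forms. C5-Cl4 breaks. That makes one bond made and one lost.

As drawn, the step is an attack by an anionic nucleophile at a halogen-bearing aromatic carbon.

Now the forecaster's reading. The forecaster reasoned that C5 was strongly activated. It reasoned that both ring nitrogens could carry the negative charge on addition. The forecaster thought that the pyrazolide was delocalised and only moderately basic. It concluded that such an anion would be no very aggressive nucleophile. It judged chloride a good leaving group and the ring electron-poor. The forecaster expected a barrier above that of a hard and localised anion. At the transition state it expected C5-N3 to be well developed but longer than in the product. It expected C5-Cl4 to be moderately stretched.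

I turn to the transition state. How long are the two bonds there? The optimised structure shows lengths of 2.02 Å for C5-N3 and 1.78 Å for C5-Cl4 at the transition state. For scale, I set beside them C5-Cl4 at 1.73 Å at the reactant end and C5-N3 at 1.40 Å at the product end of the path. On the incoming nitrogen, the blind forecast of 1.92 Å for C5-N3 in the transition state turned out 0.10 Å too short. The forecast of 2.00 Å for C5-Cl4 ended up 0.22 Å too long.

Now I want the bond orders. The charges and the Wiberg bond orders stem from GFN2-xTB. The transition state has a C5-N3 bond order of 0.38 at the transition state and a C5-Cl4 bond order of 0.89. Which partner gives electrons? The pyrazolide has given up charge at the transition state, and the substrate has taken up charge at the transition state.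

The geometry is done. I commit to the energy next. How high is the climb?

The coordinates and energies were obtained with a neural network potential named OrbMol v2. Gas-phase electronic energy is meant, measured from the complex of the two partners, except where stated. The climb comes out as a barrier of 6.7 kcal/mol. The blind forecast of 8.0 kcal/mol for the barrier proved 1.3 kcal/mol too high. The barrier rests on a single initial conformer.

One question remains. Where does the step finish? The calculation closes it with a reaction energy of -37.2 kcal/mol between the minima at either end, where the products lie together as one complex. The potential was trained to match ωB97M-V/def2-TZVPD. The energy of the saddle point was lowered by three tenths of a kcal/mol, to match DFT on like steps.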